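The 4-cyanophenyl member: `N#Cc1ccc([C:8]#[C:2][CH2:7][B:5]2OCCO2)cc1.[CH2:4]=[O:6]>>N#Cc1ccc([C:8](=[C:2]=[CH2:7])[CH2:4][O:6][B:5]2OCCO2)cc1`. The pentafluorophenyl member: `Fc1c(F)c(F)c([C:8]#[C:2][CH2:7][B:5]2OCCO2)c(F)c1F.[CH2:4]=[O:6]>>Fc1c(F)c(F)c([C:8](=[C:2]=[CH2:7])[CH2:4][O:6][B:5]2OCCO2)c(F)c1F`. One class holds both reactions shown: taken from left to right as drawn, either one is a propargylboration of an aldehyde, in which the far end of the triple bond takes the carbonyl carbon over a ring of six.

Both members use the same aldehyde, formaldehyde, with its carbon C4 and its oxygen O6, and the same boron unit: B5 sits in a five-membered ring with two oxygens and a two-carbon bridge. On the left-hand side of each reaction stand two separate molecules, the formaldehyde and an alkyne. The alkyne has its triple bond between C8 and C2; C2 carries the methylene carbon C7, and C7 carries B5. On the right-hand side stands one molecule, an allene with C8, C2 and C7 in a row. The right-hand side has two new bonds, C8-C4 and B5-O6, and C7-B5 is gone, so a chain runs from C8 through C4 and O6 to B5. C2-C7 rises to a double bond, O6-C4 drops to a single bond, and C8-C2, triple on the left-hand side, is double on the right-hand side.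

The one group that is changed is the aromatic ring on C8. In the 4-cyanophenyl member it is a benzene ring with a cyano group para to C8; in the pentafluorophenyl member it is a benzene ring with a fluorine on each of its five other ring carbons. On both sides of each reaction this ring is bonded directly to C8, an atom whose bonds change, and the cyano group and the fluorines stand further off, on the ring.

Gas phase and electronic energy are common to the four reaction energies; for both members the reaction energy is taken between the separate, relaxed molecules of the two sides, right-hand side less left-hand side; which member has the lower, that is the more negative, reaction energy is said only for differences above 1.0 kcal/mol; the same structures, those optimised at B3LYP-D3(BJ)/def2-SVP, are used at both levels.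

Taken at B3LYP-D3(BJ)/def2-SVP, the reaction energy is -48.6 kcal/mol in the 4-cyanophenyl member's case and -48.7 kcal/mol in the pentafluorophenyl member's, 0.1 kcal/mol from each other: no lower member is named.

For the reaction energy at B3LYP-D3(BJ)/def2-TZVP the calculation returns -43.7 kcal/mol for the 4-cyanophenyl member and -41.8 kcal/mol for the pentafluorophenyl member: the 4-cyanophenyl member is lower in reaction energy by 1.9 kcal/mol.

The difference, the pentafluorophenyl member's reaction energy less the 4-cyanophenyl member's, is itself a reaction energy: that of a formal exchange, the pentafluorophenyl member's reaction run forwards and the 4-cyanophenyl member's run backwards.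

The step from B3LYP-D3(BJ)/def2-SVP to B3LYP-D3(BJ)/def2-TZVP changes the reaction energy of the 4-cyanophenyl member by +4.9 kcal/mol and that of the pentafluorophenyl member by +6.9 kcal/mol; the difference between the two changes by 2.0 kcal/mol, from -0.1 kcal/mol to +1.9 kcal/mol.

For 37 counted pairs from 41 reactions of the class, 1.0 kcal/mol is the median size of a difference's change, 5.3 kcal/mol that of a reaction energy's shift; in eight pairs out of ten the change is 2.0 kcal/mol or less; ranking is possible at B3LYP-D3(BJ)/def2-SVP for 26 pairs: at B3LYP-D3(BJ)/def2-TZVP the ranking comes out the same in 25, opposite in none, too close to call in 1; this pair is one of the pairs counted for the class.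

If a further pair from the class is to be judged, take the difference as it stands at B3LYP-D3(BJ)/def2-SVP and use that value at B3LYP-D3(BJ)/def2-TZVP: eight pairs out of ten stay within 2.0 kcal/mol; of the 26 ranked pairs the ranking survives in 25; for a single reaction energy the median shift is 5.3 kcal/mol: at least twice a difference's 1.0 kcal/mol; what is measured is the change of level, not the error of either level.

This pair's own difference changes by 2.0 kcal/mol between the two settings, within the rule's 2.0 kcal/mol; no ranking can be given at B3LYP-D3(BJ)/def2-SVP; at B3LYP-D3(BJ)/def2-TZVP the 4-cyanophenyl member is the lower.

How often such an estimate holds was counted on some computed cases of the class; for further cases it may hold less often.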